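Student: In `C[CH2:3][O:1][C:4](=O)[N:5](N)N>>C[CH2:3][N:5](N)N.O=[C:4]=[O:1]`, where along the path does the ethyl group let go of oxygen, and how high is the climb?

Start with what is drawn. The reactant `C[CH2:3][O:1][C:4](=O)[N:5](N)N` has an ethyl group whose methylene carbon C3 is bonded to the ester oxygen O1. O1 is bonded to the carbonyl carbon C4, and C4 is bonded to N5, which carries two amino groups. The products are `C[CH2:3][N:5](N)N` and `O=[C:4]=[O:1]`. So the ethyl group has to move from oxygen to nitrogen: C3-O1 breaks, N5-C4 breaks, and C3-N5 forms. The four reacting atoms O1, C3, N5 and C4 make up a ring of four atoms at the transition state, and no second molecule takes part.

What would one expect from this alone? A forecaster who saw only the structures reasoned that a saturated carbon passing between two atoms in a four-centre arrangement should overlap poorly with both. It therefore expected the barrier to be costly. The forecaster thought the two amino groups would make N5 a better partner for C3, but it expected no great relief from them. On the sequence, the forecaster pictured a displacement-like motion in which N5 would begin to bond to C3 while the oxygen departs. It expected N5-C4 to lengthen only once the new bond was largely there, so that C3-N5 would change before N5-C4. The forecaster reasoned that bond breaking at the saturated carbon would fill the ascent, so that the transition state should be late. It also expected the path to run in two stages through one saddle, alkyl transfer and then extrusion.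

Now walk along the computed path. Two conventions are needed: barriers are counted from the minimum at the reactant end of the path; unless something else is named they are given in electronic energy, in the gas phase, at B3LYP-D3(BJ)/def2-SVP; and by bond order is meant the Wiberg bond order in the IAO basis.

Look at the three bonds around C3 and N5 on the way up. 24% into the stretch of the path in which the bonds change, the electronic energy at B3LYP-D3(BJ)/def2-SVP in the gas phase stands at 38.3 kcal/mol above the minimum at the reactant end of the path; C3-N5 is 2.39 Å long (bond order 0.05), C3-O1 is 1.80 Å long (0.73), N5-C4 is 1.45 Å long (0.90).

Where is the top? The calculation places the saddle so that the transition state lies at 39% of the stretch of the path in which the bonds change. The climb to it comes out as a barrier of 56.6 kcal/mol in electronic energy above the minimum at the reactant end of the path at B3LYP-D3(BJ)/def2-SVP in the gas phase. A single-point energy on the same geometry gives a barrier of 58.8 kcal/mol in electronic energy above the minimum at the reactant end of the path at ωB97M-V/def2-TZVP//B3LYP-D3(BJ)/def2-SVP in the gas phase. As to the height, the blind forecast of 48.0 kcal/mol for the barrier in electronic energy above the minimum at the reactant end of the path at B3LYP-D3(BJ)/def2-SVP in the gas phase came out 8.6 kcal/mol too low. On the location of the saddle, the blind forecast that the transition state would be late does not hold: judged by how far the bond changes have come, the transition state is central.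

Beyond the top, keep your eye on the same three bonds, and especially on the link between N5 and the carbonyl carbon. 51% into the stretch of the path in which the bonds change, the electronic energy at B3LYP-D3(BJ)/def2-SVP in the gas phase stands at 43.8 kcal/mol above the minimum at the reactant end of the path; C3-N5 is 2.07 Å long (bond order 0.61), C3-O1 is 2.34 Å long (0.07), N5-C4 is 1.59 Å long (0.69).

Do the bonds change one by one? For the two bonds that break, along the path C3-O1 changes before N5-C4. The blind forecast that C3-N5 would change before N5-C4 along the path has the numbers leaning in its favour: the bond orders beyond the top put C3-N5 ahead, though it does not lead by enough on every measure for a firm call. Regarding the overall form of the path, the forecast that the path would run in two stages does not hold: the path has a single stage.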